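`C=C[C:7]#[N+:1][O-:6].C[C:2]1=[CH:4]C1`

Two bonds have to be made in this case, C7-C4 and O6-C2, and no bond of the drawn structures is broken outright. The partners are `C=C[C:7]#[N+:1][O-:6]`, in which C7 carries a vinyl group and is drawn with a triple bond to the positively charged N1, itself bonded to the negatively charged O6, and `C[C:2]1=[CH:4]C1`, a three-membered ring whose double bond joins the methyl-bearing C2 to C4. The product is `C=C[C:7]1=[N:1][O:6][C@:2]2(C)C[C@H:4]12`. Reading the two sides against each other, C7-N1 drops to a double bond and C4-C2 drops to a single bond, while N1 and O6 stay joined and both formal charges disappear. The new ring of the product holds C7, N1, O6, C2 and C4, and it shares the C4-C2 edge with the three-membered ring, which survives. At the saddle point the reacting atoms form a ring of five atoms.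

The drawn structures leave several matters open. Does the path pass through one stage or through an intermediate? Where along the bond changes does the transition state lie, and how high is it? How do the two new bonds develop along the way?

Two conventions are needed for what comes next: the bond orders are of Wiberg's kind, in the IAO basis, and what follows is electronic energy at B3LYP-D3(BJ)/def2-SVP in the gas phase wherever nothing else is named, with each barrier counted from the complex of the two partners.

On the shape of the profile, the path runs in one stage. The place to begin is the reactant end, with attention to the two carbon and oxygen contacts that are to close: at 4% of the stretch of the path in which the bonds change the electronic energy at B3LYP-D3(BJ)/def2-SVP in the gas phase is 8.3 kcal/mol above the complex of the two partners, with C7-C4 at 2.53 Å (bond order 0.07), O6-C2 at 2.63 Å (0.06).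

The next matter is the location of the energy maximum. According to the computed path, the transition state comes at 21% of the stretch of the path in which the bonds change, and judged by how far the bond changes have come, the transition state is early. The climb itself comes out as a barrier of 11.3 kcal/mol in electronic energy above the complex of the two partners at B3LYP-D3(BJ)/def2-SVP in the gas phase. A single-point treatment on the same geometries yields a barrier of 13.9 kcal/mol in electronic energy above the complex of the two partners at ωB97M-V/def2-TZVP//B3LYP-D3(BJ)/def2-SVP in the gas phase.

How do the two forming bonds progress beyond the saddle point? What the calculation offers here is a midpoint for each. For the carbon-carbon contact, C7-C4 reaches half of its change at 38% of the stretch of the path in which the bonds change. For the oxygen-carbon contact, O6-C2 reaches half of its change at 53% of that stretch. These two positions are all that is shown on this matter, and this discussion adds no reading of its own to them.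

What remains is the product end, where the question is how close the two contacts stand to ordinary single bonds and where the energy lies relative to the starting complex: at 96% of the stretch of the path in which the bonds change the electronic energy at B3LYP-D3(BJ)/def2-SVP in the gas phase is 53.7 kcal/mol below the complex of the two partners, with C7-C4 at 1.52 Å (bond order 1.00), O6-C2 at 1.62 Å (0.83).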